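`C[C:7]([CH3:9])=[C:10](C)[CH-:4][N+:2]#[C:1]C#N>>C[C:7](=[CH2:9])/[C:10](C)=[CH:4]\[N:2]=[CH:1]\C#N`

`C[C:7]([CH3:9])=[C:10](C)[CH-:4][N+:2]#[C:1]C1CC1>>C[C:7](=[CH2:9])/[C:10](C)=[CH:4]\[N:2]=[CH:1]\C1CC1`

The two reactions drawn here belong to one class: read from left to right, each is a [1,6] shift of hydrogen from a methyl group, cis to the dipole on the far carbon of the vinyl group, to the nitrile carbon of a C-vinyl nitrile ylide, giving a 2-azatriene.

One thing changes between the two structures: C1 carries a cyano group in the cyano member and a cyclopropyl ring of three carbons in the cyclopropyl member. Everything else in the drawings is identical, so one account does for both. Each reactant is a nitrile ylide: C1 is triply bonded to N2, which has the formal positive charge, and N2 is joined to C4, the carbon with the formal negative charge. C4 is bonded to C10, which bears a methyl group and is double-bonded to C7. C7 bears two methyl groups, and the one to track is C9, which holds H9. The bond H9-C9 breaks and the bond H9-C1 forms. In the same step, C9-C7 rises to a double bond, C10-C4 rises to a double bond, and C7-C10 drops to a single bond. Note the position of the changed group: it sits directly on C1, an atom that gains a bond. Each product is a neutral open chain running C9, C7, C10, C4, N2, C1, with C1 now holding the former H9 and its group, and double-bonded to N2.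

The numbers compared are electronic energies at B3LYP-D3(BJ)/def2-SVP; both members' barriers are counted from the reactant at its lowest located minimum; both media use one set of geometries, optimised in the gas phase; which barrier is the lower is said only for gaps over 1.0 kcal/mol.

The cyano member comes to a barrier of 13.9 kcal/mol in the gas phase, the cyclopropyl member to one of 11.7 kcal/mol: the two lie 2.2 kcal/mol apart, and the cyclopropyl member has the lower barrier.

For the cyano member the barrier in a conductor-like polarizable continuum model of toluene is 14.7 kcal/mol, for the cyclopropyl member it is 12.5 kcal/mol; the cyclopropyl member's is the lower by 2.2 kcal/mol.

The cyano member's barrier moves by +0.8 kcal/mol from the gas phase to the conductor-like model of toluene, the cyclopropyl member's by +0.8 kcal/mol: taken as the cyclopropyl member's barrier less the cyano member's, the gap is -2.2 kcal/mol before the change and after, the same to the tenth.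

Among 162 counted pairs that 148 reactions of the class form, barriers move by 0.6 kcal/mol in the median, gaps by 0.1 kcal/mol, each taken without its sign; in eight of ten pairs the gap moves by 0.3 kcal/mol at most; 55 of the pairs have a gap that is called in the gas phase: in the conductor-like model of toluene the order is kept in 50 of these, turned round in none and too close to call in 5; this pair is one of those counted.

Where a further pair of the class comes in, the gap in the gas phase carries over to the conductor-like model of toluene as it is, within 0.3 kcal/mol in eight cases of ten; the barriers themselves move at least twice as far: 0.6 kcal/mol in the median against 0.1 kcal/mol; what is counted is what the change of medium does to a pair's gap, not the error of the continuum model.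

Here the gap moves by 0.0 kcal/mol, which is within the allowance of 0.3 kcal/mol; and the order stands: the lower barrier is the cyclopropyl member's in the gas phase and in the conductor-like model of toluene.

How often such an estimate holds was counted on some computed cases of the class; for further cases it may hold less often.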